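The bonds to be made and broken, called by their atom labels, come straight from this drawing: `CC(C)(C)[C:7]#[N+:9][CH-:5]/[C:3](C)=[N:4]/C>>CC(C)(C)[c:7]1[n:4](C)[c:3](C)[cH:5][n:9]1`. The step drawn here, read from left to right, is a ring closure of a C-imidoyl nitrile ylide to an imidazole. The left side is an open chain running C7, N9, C5, C3, N4, with a formal plus on N9 and a formal minus on C5. The right side is a neutral five-membered ring made of those same five atoms. One bond has to be made: C7-N4 forms, a new single bond from the imine nitrogen N4 to C7, the carbon at the far end of the chain. No pair of bonded atoms comes apart. The remaining change lies in how many bonds join neighbouring atoms. With the ring written in alternating single and double bonds, C3-N4 drops to a single bond, C5-C3 rises to a double bond, and C7-N9 goes from a triple bond to a double bond. As for what sits on the reacting atoms, C7 bears a tert-butyl group, N4 and C3 each bear a methyl group, and C5 bears one hydrogen. The class is one in which one molecule becomes another; both reaction energies are differences between the reactant and the product, each at its lowest located minimum, product side less reactant side; everything here is at B3LYP-D3(BJ)/def2-SVP in the gas phase, the geometries and harmonic frequencies too. This step's reaction energy is -57.6 kcal/mol in electronic energy and -54.5 kcal/mol with zero-point energy: a correction of +3.1 kcal/mol. The correction is a change in zero-point energy, the energy that every vibration keeps even at absolute zero: as many molecules leave as entered, and what changes is how stiff the vibrations are. Over all 14,077 computed steps in which one molecule becomes another, whatever their class, none larger than 26 non-hydrogen atoms, the correction has a median of 0.0 kcal/mol, and four in five lie between -0.9 kcal/mol and +1.8 kcal/mol; without a class to go by, the estimate is the electronic reaction energy itself, give or take 1.8 kcal/mol. Narrowed to this class (43 counted steps) the median correction is +3.0 kcal/mol and four in five fall between +2.7 kcal/mol and +3.3 kcal/mol; this step's own correction lies inside that range. With the class known, add 3.0 kcal/mol to a further step's electronic reaction energy to get the one with zero-point energy, with a margin of 0.3 kcal/mol, that range's farthest reach from its median; such a margin covers the correction alone and says nothing of how accurate either reaction energy is. On this step the coarser rule adds nothing: -57.6 kcal/mol against -54.5 kcal/mol computed, 3.1 kcal/mol apart, outside the coarser rule's margin of 1.8 kcal/mol. With the class known, -57.6 kcal/mol plus 3.0 kcal/mol comes to -54.6 kcal/mol, which leaves 0.1 kcal/mol to the computed -54.5 kcal/mol, inside the class's margin of 0.3 kcal/mol; on this step the class's rule is the closer of the two.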